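Two bonds have to break in `O=[N+]([O-])c1ccc(-[c:9]2[n:4][n:7][n:1](-c3ccccc3)[n:8]2)cc1>>O=[N+]([O-])c1ccc([C:9]#[N+:8][N-:1]c2ccccc2)cc1.[N:4]#[N:7]`: C9-N4 and N1-N7. No bond between atoms that were apart has to form. C9-N8 and N7-N4 stay, and each is drawn as a triple bond on the right-hand side. The reactant has a five-membered ring of one carbon and four nitrogens. C9 carries the nitrophenyl group and N1 the phenyl group. When C9-N4 and N1-N7 are gone, N7 and N4 leave the ring as dinitrogen, while C9, N8 and N1 remain as a chain between the two six-membered rings. The step drawn here, read from left to right, is a loss of dinitrogen from a 2,5-disubstituted tetrazole to a nitrile imine.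

How high is the saddle point of this step, and what is that height counted in? One saddle point can carry several correct numbers, so each choice has to be named. Barriers are counted from the reactant at its lowest located minimum; unless something else is named they are given in electronic energy, in the gas phase, at ωB97M-V/def2-TZVP//B3LYP-D3(BJ)/def2-SVP. This step has a barrier of 48.2 kcal/mol in electronic energy above the reactant at its lowest located minimum at ωB97M-V/def2-TZVP//B3LYP-D3(BJ)/def2-SVP in the gas phase.

How does the number move when the bare electronic energy gives way to other kinds of energy? Zero-point energy is the opening correction. Going from electronic energy to electronic energy with zero-point energy at B3LYP-D3(BJ)/def2-SVP in the gas phase lowers the barrier, counted from the reactant at its lowest located minimum, by 3.8 kcal/mol. The climb then comes to a barrier of 44.4 kcal/mol in electronic energy with zero-point energy above the reactant at its lowest located minimum at ωB97M-V/def2-TZVP//B3LYP-D3(BJ)/def2-SVP in the gas phase.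

Enthalpy is the next stop. The enthalpy of activation is the difference in enthalpy between the saddle point and the reactant, each with its thermal energy included. Going from electronic energy to enthalpy at B3LYP-D3(BJ)/def2-SVP in the gas phase lowers the barrier, counted from the reactant at its lowest located minimum, by 3.1 kcal/mol. The step has a barrier of 45.2 kcal/mol in enthalpy above the reactant at its lowest located minimum at ωB97M-V/def2-TZVP//B3LYP-D3(BJ)/def2-SVP in the gas phase.

And free energy? Going from electronic energy to free energy (harmonic, 1 atm) at B3LYP-D3(BJ)/def2-SVP in the gas phase lowers the barrier, counted from the reactant at its lowest located minimum, by 5.0 kcal/mol. The step has a barrier of 43.3 kcal/mol in free energy (harmonic, 1 atm) above the reactant at its lowest located minimum at ωB97M-V/def2-TZVP//B3LYP-D3(BJ)/def2-SVP in the gas phase.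

What changes with the treatment of the low modes? Going from electronic energy to free energy (low modes after Grimme, 1 atm) at B3LYP-D3(BJ)/def2-SVP in the gas phase lowers the barrier, counted from the reactant at its lowest located minimum, by 4.6 kcal/mol. The climb comes to a barrier of 43.6 kcal/mol in free energy (low modes after Grimme, 1 atm) above the reactant at its lowest located minimum at ωB97M-V/def2-TZVP//B3LYP-D3(BJ)/def2-SVP in the gas phase.

The remaining choice is the standard state. The harmonic treatment gives a barrier of 43.3 kcal/mol in free energy (harmonic, 1 M) above the reactant at its lowest located minimum at ωB97M-V/def2-TZVP//B3LYP-D3(BJ)/def2-SVP in the gas phase. The treatment of the low modes gives a barrier of 43.6 kcal/mol in free energy (low modes after Grimme, 1 M) above the reactant at its lowest located minimum at ωB97M-V/def2-TZVP//B3LYP-D3(BJ)/def2-SVP in the gas phase.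

From where is all this counted? The left side of the step holds one molecule, so the count begins at that molecule and no pair of partners enters. The path has another starting point, its own end. Counted there, the step has a barrier of 48.2 kcal/mol in electronic energy above the minimum at the reactant end of the path at ωB97M-V/def2-TZVP//B3LYP-D3(BJ)/def2-SVP in the gas phase.

Where does the step lead? The step has a reaction energy of 18.3 kcal/mol in electronic energy between the minima at the two ends of the path at B3LYP-D3(BJ)/def2-SVP in the gas phase. The step shows a reaction energy of 22.4 kcal/mol in electronic energy between the minima at the two ends of the path at ωB97M-V/def2-TZVP//B3LYP-D3(BJ)/def2-SVP in the gas phase.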